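The 2-furyl member: `C[N+:8](C)([O-:3])[CH2:6][C:9]#[C:4]c1ccco1>>C[N:8](C)[O:3][C:4](c1ccco1)=[C:9]=[CH2:6]`. The phenyl member: `C[N+:8](C)([O-:3])[CH2:6][C:9]#[C:4]c1ccccc1>>C[N:8](C)[O:3][C:4](c1ccccc1)=[C:9]=[CH2:6]`. The two reactions drawn here belong to one class: read from left to right, each is a [2,3] shift of propargylamine N-oxides to O-allenyl hydroxylamines.

Same in both: N8 has a positive formal charge and carries two methyl groups, O3 with a negative formal charge, and the methylene carbon C6. C6 is bonded to C9, and C9 is triple-bonded to C4. Each reactant is a propargylamine N-oxide. Follow the chain from O3 through N8, C6 and C9 to C4: its two ends are the atoms that bond. C4-O3 forms and C6-N8 breaks. In the same step C9-C6 rises to a double bond and C4-C9 goes from triple to double. The one thing changed is the group on C4, which puts it directly on an atom that gains a bond. The 2-furyl member has a five-membered ring there with one oxygen in it, attached through the ring carbon next to that oxygen. The phenyl member has a six-membered all-carbon ring there. Each product is an O-allenyl hydroxylamine with no formal charges: N8 keeps its two methyl groups and stays bonded to O3, O3 is bonded to C4, and C4, C9 and C6 make up the allene, with C6 as its terminal methylene. The ring stays on C4.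

The barriers are given at B3LYP-D3(BJ)/def2-SVP, in the gas phase, all of them; two barriers that lie 1.0 kcal/mol or less apart count as too close to call; one set of geometries, from B3LYP-D3(BJ)/def2-SVP, serves both kinds of energy, and the harmonic frequencies come from there too; a barrier means, for both members, the height above the reactant at its lowest located minimum; to get the zero-point-corrected energy, the harmonic vibrations' zero-point energy is added to the electronic energy. For the 2-furyl member the barrier in electronic energy is 14.3 kcal/mol, for the phenyl member it is 13.2 kcal/mol: the two lie 1.1 kcal/mol apart, and the phenyl member has the lower barrier. In the zero-point-corrected energy one finds a barrier of 12.5 kcal/mol for the 2-furyl member and of 11.5 kcal/mol for the phenyl member: 1.0 kcal/mol apart, and so too close to call. With the change of the kind of energy the 2-furyl member's barrier moves by -1.8 kcal/mol and the phenyl member's by -1.7 kcal/mol; the phenyl member's barrier less the 2-furyl member's makes a gap of -1.1 kcal/mol before the change and of -1.0 kcal/mol after, a move of 0.1 kcal/mol. Across 46 counted pairs of 36 reactions in this class, by size, the median move is 1.7 kcal/mol for a barrier and 0.1 kcal/mol for a gap, and eight gaps of ten move by 0.1 kcal/mol or less; of the 18 pairs whose gap is called in electronic energy, the order in the zero-point-corrected energy is the same in 16, the reverse in none and too close to call in 2; the class's count takes in this pair too. Should a further pair of this class come up, what the gap is in electronic energy serves as the estimate in the zero-point-corrected energy, and eight of ten stay within 0.1 kcal/mol of that; the barriers themselves move at least twice as far: 1.7 kcal/mol in the median against 0.1 kcal/mol; what is counted is what the change of the kind of energy does to a pair's gap, not the error of the harmonic treatment. This pair's own move of the gap, 0.1 kcal/mol, lies within the 0.1 kcal/mol that covers eight cases of ten; and the order that is called in electronic energy cannot be called in the zero-point-corrected energy.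

How often such an estimate holds was counted on some computed cases of the class; for further cases it may hold less often.

B3LYP-D3(BJ)/def2-SVP puts the electronic barriers too low: on the same geometries ωB97M-V/def2-TZVP gives 24.5 kcal/mol for the 2-furyl member and 23.1 kcal/mol for the phenyl member.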